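Where on its path does the saddle point of the step `CC/[CH:9]=[S+:7]/[O-:3].FC(F)(F)[C:1]#[CH:4]>>CC[C@@H:9]1[S:7][O:3][CH:4]=[C:1]1C(F)(F)F` lie, and where does that place it among the steps of its class?

C9-C1 forms, and O3-C4 forms: these are the two new bonds. No bond is lost outright. C9-S7 drops to a single bond, and C1-C4 drops to a double bond. S7 and O3 are joined by a single line on both sides of the arrow.

One reactant is a chain of three atoms, with C9 doubly bonded to S7 and S7 singly bonded to O3. It has a formal positive charge on S7 and a formal negative charge on O3. C9 carries an ethyl group and one hydrogen, while S7 and O3 carry no further group. The other reactant is a terminal alkyne, with C1 triply bonded to C4. C1 carries the trifluoromethyl group, and C4 carries one hydrogen.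

The step drawn here, read from left to right, is a 1,3-dipolar cycloaddition of a sulfine (a thiocarbonyl oxide) to an alkyne.

Read across the arrow, the carbon end of the chain joins the alkyne carbon that carries the trifluoromethyl group, and the oxygen end joins the alkyne carbon that carries the hydrogen. The product is therefore a ring of five atoms, running C9, S7, O3, C4, C1 and back to C9. Its one double bond lies between C4 and C1. The formal charges on S7 and O3 are gone in the product as drawn.

Counting neighbours gives the same account atom by atom. C9 goes from three neighbours to four: the ethyl carbon, its hydrogen, S7 and C1. It is drawn as a stereocentre with one defined configuration. C1 goes from two neighbours to three, and so does C4. O3 goes from one neighbour to two, and S7 keeps its two neighbours, C9 and O3. In the product the trifluoromethyl group on C1 stands next to C9, which bears the ethyl group, and the hydrogen on C4 stands next to O3.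

At the saddle point, C9, S7, O3, C4 and C1 form a ring of five atoms.

Counted from the complex of the two partners, the energies are electronic, at B3LYP-D3(BJ)/def2-SVP in the gas phase; how far a bond has come is measured by the share made of its change in Wiberg bond order from end to end of the path. The barrier comes to 14.5 kcal/mol, the reaction energy to -65.2 kcal/mol. At the saddle point C9-C1 measures 2.34 Å (bond order 0.28) and O3-C4 measures 2.02 Å (bond order 0.36). The 405 steps of its class, computed alike, have a median of 30% for how far the two forming bonds have come at the saddle point, and eight of ten lie between 28% and 31%; here it is 29% on the mean: this step lies at the lower edge of that span, within a point of its end. Of these steps the half with a reaction energy of -57.5 kcal/mol or under has its saddle points at a median of 29%, the other half at 30%: within a point of each other: in this class the two halves do not part; this step is of the more downhill half. Three classes computed alike, in the order of their median reaction energies, each with that median and with the median of how far the bonds have come at its saddle points: this step's class, 405 steps: -57.5 kcal/mol, 30%; a transfer of two hydrogens from an amine borane to an imine, 36 steps: -19.1 kcal/mol, 38%; a Diels-Alder reaction of an azine with an alkene, 210 steps: -7.0 kcal/mol, 42%. Within 2 points of the median of this step's class: there lie eight of ten or more of its steps, and so much a next step of the class has to allow for. Oxidised sulfur needs a larger basis than def2-SVP. On the same geometries the more reliable ωB97M-V/def2-TZVP gives this step a barrier of 21.8 kcal/mol and a reaction energy of -54.7 kcal/mol. At ωB97M-V/def2-TZVP the median reaction energy for this step's class would be about -50 kcal/mol in place of -57.5 kcal/mol. At ωB97M-V/def2-TZVP the median reaction energy for the Diels-Alder reaction of an azine with an alkene would be about -13 kcal/mol in place of -7.0 kcal/mol.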